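`CC[C:3](C)=[N+:6]=[N-:1].C[C:8]#[C:2]CO`

An ethyl and a methyl group sit on C3 of the diazo compound, a methyl group sits on C8 of the alkyne, and a hydroxymethyl group sits on C2: `CC[C:3](C)=[N+:6]=[N-:1].C[C:8]#[C:2]CO>>CC[C@@:3]1(C)[N:6]=[N:1][C:2](CO)=[C:8]1C`. As drawn, from left to right, this step is a 1,3-dipolar cycloaddition of a diazo compound to an alkyne. In the diazo compound, C3 is doubly bonded to N6, and N6 is doubly bonded to the end nitrogen N1, with a formal plus charge on N6 and a formal minus charge on N1. The alkyne is an open-chain alcohol in which C8 and C2 are joined by a triple bond. The product is one molecule that holds every atom of both reactants and carries no formal charge. Its five-membered ring runs from C3 to N6, N1, C2 and C8, then back to C3. Two bonds form: C3-C8 and N1-C2. No two atoms bonded on the left side come apart on the right. C3-N6 drops to a single bond, and C8 and C2 are joined by a double bond on the product side. C3 has four single bonds in the product, to four different groups: the ethyl group, the methyl group, N6 and C8. The product is drawn as one mirror-image form at that carbon. Only the level of the energy changes: the geometries are those of B3LYP-D3(BJ)/def2-SVP; the comparison is of electronic energies in the gas phase; each reaction energy is taken between the separate, relaxed molecules of the two sides. From B3LYP/def2-SVP to B3LYP-D3(BJ)/def2-SVP this step's reaction energy goes from -49.0 kcal/mol to -58.6 kcal/mol, a shift of -9.6 kcal/mol. In this class, with 479 steps counted, the same change of level shifts the reaction energy by -7.3 kcal/mol in the median, by -9.5 kcal/mol to -5.5 kcal/mol in eight of ten; this step is among those counted and lies under that span. As to a further step of the class, its reaction energy at B3LYP/def2-SVP less 7.3 kcal/mol stands for the one at B3LYP-D3(BJ)/def2-SVP, usually to within 2.2 kcal/mol, that span's farthest reach from its median; such a margin covers the move from one level to the other and says nothing of the error left at the second. For this step the rule yields -49.0 kcal/mol less 7.3 kcal/mol, that is -56.3 kcal/mol, where B3LYP-D3(BJ)/def2-SVP gives -58.6 kcal/mol; 2.3 kcal/mol apart, outside the margin.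

How often such an estimate holds was counted on some computed cases of the class; for further cases it may hold less often.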